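In `N#C[C:4]1=[CH:7][CH:5]=[CH:9]C1` the cyano group stands on C4, and C4 is one end of a diene unit whose other end is C9; C9 carries hydrogen alone, and a ring methylene links C9 back to C4. In `CC1(C)CC(C)(C)[C:3]1=[S:2]` the thiocarbonyl carbon C3 belongs to a four-membered ring, and each of its two ring neighbours carries two methyl groups. The step as drawn is `N#C[C:4]1=[CH:7][CH:5]=[CH:9]C1.CC1(C)CC(C)(C)[C:3]1=[S:2]>>CC1(C)CC(C)(C)[C:3]12[C@@:4]1(C#N)C[C@H:9]([CH:5]=[CH:7]1)[S:2]2`. The step drawn here, read from left to right, is a hetero-Diels-Alder reaction of a diene with a thiocarbonyl compound. Two bonds form, C4-C3 and C9-S2. C3-S2 drops to a single bond, C4-C7 and C5-C9 drop to single bonds, and C7-C5 rises to a double bond.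

The saddle point and the minima on both sides were optimised at B3LYP-D3(BJ)/def2-SVP in the gas phase, and each further level is a single point on those geometries. How high is the barrier of this step, and how far does the number differ from level to level? What energy separates the two sides of the equation at each level?

Unless something else is named, an energy here is an electronic energy at B3LYP-D3(BJ)/def2-SVP in the gas phase and a barrier is counted from the separated molecules. The optimisation itself yields a barrier of 12.8 kcal/mol above the separated molecules, in electronic energy at B3LYP-D3(BJ)/def2-SVP in the gas phase. The series of single points opens with a barrier of 28.0 kcal/mol above the separated molecules, in electronic energy at B3LYP/6-31G(d)//B3LYP-D3(BJ)/def2-SVP in the gas phase. Next comes a barrier of 9.9 kcal/mol above the separated molecules, in electronic energy at PBE0-D3(BJ)/def2-SVP//B3LYP-D3(BJ)/def2-SVP in the gas phase. The third single point brings a barrier of 17.6 kcal/mol above the separated molecules, in electronic energy at M06-2X/def2-TZVP//B3LYP-D3(BJ)/def2-SVP in the gas phase. The fourth supplies a barrier of 19.6 kcal/mol above the separated molecules, in electronic energy at ωB97X-D/6-311+G(d,p)//B3LYP-D3(BJ)/def2-SVP in the gas phase. The series closes with a barrier of 20.7 kcal/mol above the separated molecules, in electronic energy at ωB97X-D/def2-TZVP//B3LYP-D3(BJ)/def2-SVP in the gas phase.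

Now the two sides of the equation, with the levels in the same order. The optimisation assigns the step a reaction energy that comes to -13.2 kcal/mol between the separate, relaxed molecules of the two sides, in electronic energy at B3LYP-D3(BJ)/def2-SVP in the gas phase. The opening single point assigns it a reaction energy that comes to 4.1 kcal/mol between the separate, relaxed molecules of the two sides, in electronic energy at B3LYP/6-31G(d)//B3LYP-D3(BJ)/def2-SVP in the gas phase. The second gives a reaction energy that comes to -22.0 kcal/mol between the separate, relaxed molecules of the two sides, in electronic energy at PBE0-D3(BJ)/def2-SVP//B3LYP-D3(BJ)/def2-SVP in the gas phase. The third gives a reaction energy that comes to -14.7 kcal/mol between the separate, relaxed molecules of the two sides, in electronic energy at M06-2X/def2-TZVP//B3LYP-D3(BJ)/def2-SVP in the gas phase. The fourth arrives at a reaction energy that comes to -14.8 kcal/mol between the separate, relaxed molecules of the two sides, in electronic energy at ωB97X-D/6-311+G(d,p)//B3LYP-D3(BJ)/def2-SVP in the gas phase. The series ends with a reaction energy that comes to -13.3 kcal/mol between the separate, relaxed molecules of the two sides, in electronic energy at ωB97X-D/def2-TZVP//B3LYP-D3(BJ)/def2-SVP in the gas phase.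

How far does each single point stand from the level of the optimisation, barrier by barrier? In electronic energy in the gas phase, the change from B3LYP-D3(BJ)/def2-SVP to B3LYP/6-31G(d)//B3LYP-D3(BJ)/def2-SVP raises the barrier, counted from the separated molecules, by 15.2 kcal/mol. For the second single point, in electronic energy in the gas phase, the change from B3LYP-D3(BJ)/def2-SVP to PBE0-D3(BJ)/def2-SVP//B3LYP-D3(BJ)/def2-SVP lowers the barrier, counted from the separated molecules, by 2.9 kcal/mol. For the third, in electronic energy in the gas phase, the change from B3LYP-D3(BJ)/def2-SVP to M06-2X/def2-TZVP//B3LYP-D3(BJ)/def2-SVP raises the barrier, counted from the separated molecules, by 4.8 kcal/mol. For the fourth, in electronic energy in the gas phase, the change from B3LYP-D3(BJ)/def2-SVP to ωB97X-D/6-311+G(d,p)//B3LYP-D3(BJ)/def2-SVP raises the barrier, counted from the separated molecules, by 6.8 kcal/mol. For the fifth, in electronic energy in the gas phase, the change from B3LYP-D3(BJ)/def2-SVP to ωB97X-D/def2-TZVP//B3LYP-D3(BJ)/def2-SVP raises the barrier, counted from the separated molecules, by 7.9 kcal/mol.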